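`O=[C:4]=[CH:7]/[CH:1]=[CH:9]\[CH:8]=[CH:3]/Cl`

A: Both open chains carry a ketene at one end, with C4 as the carbon bonded to oxygen, and a substituent at the other end, on C3. In `O=[C:4]=[CH:7]/[CH:1]=[CH:9]\[CH:8]=[CH:3]/Cl` that substituent is a chloro group; in `O=C=C/C=C\C=C/[N+](=O)[O-]` it is a nitro group. The two reactions differ in that group and in nothing else.

B: Which bonds are in play?

A: C4-C3 forms and closes the ring, and C8-C3 drops to a single bond. The double bonds shift along the chain, as the chloro case shows: `O=[C:4]=[CH:7]/[CH:1]=[CH:9]\[CH:8]=[CH:3]/Cl>>O=[C:4]1[CH:7]=[CH:1][CH:9]=[CH:8][C@H:3]1Cl`.

B: So the group stands directly on an atom that gains a bond?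

A: Yes, on C3, one end of the new bond.

B: What would one expect from the structures alone?

A: The forecaster reasoned that the nitro group would drain the C3 carbon that has to donate into C4. It thought the nitro group would also give up its conjugation with the chain on closure. The forecaster judged that the chloro group would leave C3 nucleophilic and would have little conjugation to give up. It expected the chloro member to have the lower barrier, and it guessed a size for the gap. Barriers are counted from the minimum at the reactant end of the path; unless something else is named they are given in electronic energy, in the gas phase, at ωB97M-V/def2-TZVP//B3LYP-D3(BJ)/def2-SVP. The blind forecast that the chloro member would have the lower barrier does not hold: the barrier in electronic energy above the minimum at the reactant end of the path at ωB97M-V/def2-TZVP//B3LYP-D3(BJ)/def2-SVP in the gas phase for the chloro member, 19.3 kcal/mol, is higher than that for the nitro member, 14.7 kcal/mol. On the size of the gap, the blind forecast of 4.0 kcal/mol for the gap by which the chloro member would lie below the other, both barriers taken in electronic energy above the minimum at the reactant end of the path at ωB97M-V/def2-TZVP//B3LYP-D3(BJ)/def2-SVP in the gas phase, came out 8.6 kcal/mol too large.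

B: Put the two members side by side, then.

A: The barrier in electronic energy above the minimum at the reactant end of the path at ωB97M-V/def2-TZVP//B3LYP-D3(BJ)/def2-SVP in the gas phase of the chloro member lies 4.6 kcal/mol above that of the nitro member.

B: What sits on the two ends of C4-C3 at the saddle point?

A: By bond order is meant the Wiberg bond order in the IAO basis, by charge the IAO charge, at B3LYP-D3(BJ)/def2-SVP. The optimised structure of the first member shows C4 with a charge of 0.40 e at the transition state of the chloro member and C3 with a charge of -0.21 e. Its counterpart shows C4 with a charge of 0.42 e at the transition state of the nitro member and C3 with a charge of -0.19 e.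

B: How far along the path do these saddle points stand?

A: The transition state is early in both members.

B: And where does the step end?

A: It ends at the closed rings `O=C1C=CC=C[C@H]1Cl` and `O=C1C=CC=C[C@@H]1[N+](=O)[O-]`. For these two, the reaction energy in electronic energy between the minima at the two ends of the path at ωB97M-V/def2-TZVP//B3LYP-D3(BJ)/def2-SVP in the gas phase for the nitro member, -26.0 kcal/mol, is lower than that for the chloro member, -24.3 kcal/mol.

B: And the barriers at the level of the geometry?

A: The calculation has a barrier for the chloro member of 15.6 kcal/mol in electronic energy above the minimum at the reactant end of the path at B3LYP-D3(BJ)/def2-SVP in the gas phase. Beside it stands a barrier for the nitro member of 12.7 kcal/mol in electronic energy above the minimum at the reactant end of the path at B3LYP-D3(BJ)/def2-SVP in the gas phase.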